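`C[c:9]1[n:5][n:6](-c2c(F)c(F)c(F)c(F)c2F)[c:2](=O)[o:4]1>>C[C:9]#[N+:5][N-:6]c1c(F)c(F)c(F)c(F)c1F.O=[C:2]=[O:4]`

`COC(=O)c1ccc(-[n:6]2[n:5][c:9](C)[o:4][c:2]2=O)cc1>>COC(=O)c1ccc([N-:6][N+:5]#[C:9]C)cc1.O=[C:2]=[O:4]`

Each of the two reactions drawn here, read from left to right, is a loss of carbon dioxide from a 1,3,4-oxadiazol-2(3H)-one to a nitrile imine.

The pentafluorophenyl member and the 4-(methoxycarbonyl)phenyl member share the same five-membered ring, and both carry a methyl group on C9. Walk round the ring and you meet C9, N5, N6, C2 and O4, with O4 closing back onto C9. C2 is the carbonyl carbon of the ring, so it carries an oxygen outside the ring as well as its bonds to O4 and N6. Two ring bonds break in each reaction: C9-O4 and N6-C2. No new bond forms between atoms that were apart. C2 leaves with O4 and the carbonyl oxygen as carbon dioxide, and C2-O4 rises to a double bond. What remains is an open chain of C9, N5 and N6. C9 keeps its methyl group, C9-N5 is drawn as a triple bond, N5 carries the positive charge and N6 the negative charge. That chain is the nitrile imine, the other product. The one thing changed is the aryl group on N6, an atom that loses a bond in the reaction, and the group stays on N6 in the product. In the pentafluorophenyl member this group is a benzene ring with fluorine on all five remaining carbons. In the 4-(methoxycarbonyl)phenyl member it is a benzene ring with a methyl ester on the carbon opposite the one bonded to N6, and the other four ring carbons carry hydrogen.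

All barriers here come from one level, B3LYP-D3(BJ)/def2-SVP, in the gas phase; either member's barrier starts from the reactant at its lowest located minimum; the geometries come from B3LYP-D3(BJ)/def2-SVP for both kinds of energy, the harmonic frequencies from the same level; two barriers that lie 1.0 kcal/mol or less apart count as too close to call; for the free energies every molecule counts as an ideal gas at 1 atm and 298.15 K.

For the pentafluorophenyl member the barrier in electronic energy is 50.9 kcal/mol, for the 4-(methoxycarbonyl)phenyl member it is 53.5 kcal/mol; the gap is 2.6 kcal/mol, and the lower barrier is the pentafluorophenyl member's.

In free energy, the pentafluorophenyl member has a barrier of 46.2 kcal/mol and the 4-(methoxycarbonyl)phenyl member one of 47.8 kcal/mol; the pentafluorophenyl member's is the lower by 1.6 kcal/mol.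

The pentafluorophenyl member's barrier moves by -4.7 kcal/mol from electronic energy to free energy, the 4-(methoxycarbonyl)phenyl member's by -5.7 kcal/mol; the gap between the two, counted as the 4-(methoxycarbonyl)phenyl member's barrier less the pentafluorophenyl member's, changes from +2.6 kcal/mol to +1.6 kcal/mol, by 1.0 kcal/mol.

With 86 pairs of 41 reactions of this class counted, a gap moves by 0.5 kcal/mol in the median where a barrier moves by 5.6 kcal/mol (sizes alone), and by 1.2 kcal/mol or less in eight pairs of ten; of the 29 pairs whose gap is called in electronic energy, the order in free energy is the same in 28, the reverse in none and too close to call in 1; this pair is one of those counted.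

When a further pair of the class is taken up, the gap in electronic energy stands for the gap in free energy, give or take 1.2 kcal/mol in eight cases of ten; against a gap's 0.5 kcal/mol, a barrier's own median move is 5.6 kcal/mol: twice as much or more; the 1.2 kcal/mol comes from the spread of the gaps' moves and says nothing of the error of the harmonic treatment.

With 1.0 kcal/mol, the move of this pair's gap lies within the allowance of 1.2 kcal/mol; the order of the two holds, with the pentafluorophenyl member the lower in electronic energy as in free energy.

How often such an estimate holds was counted on some computed cases of the class; for further cases it may hold less often.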